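Reading `C/[C:9]([C:6]#N)=[N:7]/[CH:8]=[CH:4]\C>>C[C-:9]=[N+:7]=[CH:8][CH:4](C)[C:6]#N`, the bond to make is C4-C6 and the bond to break is C9-C6. A carbon-carbon bond forms, a carbon-carbon bond breaks, a carbon-nitrogen single bond becomes a double bond and a carbon-carbon double bond becomes a single bond: this pattern the step shares with the other members of its class, steps that start from one molecule, all from a public data set, all recomputed at one level. Of a structure only the changing bonds, and which of them have an atom in common, decide on membership; 9 non-hydrogen atoms is the largest member's size. The reactant is one neutral open-chain molecule with a backbone of four heavy atoms: C9, N7, C8, C4. C9 carries a methyl group and a cyano group, whose carbon is C6, and C9 is double-bonded to N7. N7 is singly bonded to C8, and C8 is double-bonded to C4. C8 bears one hydrogen; C4 bears one hydrogen and a methyl group. The drawing fixes both double bonds: across the one at N7, the cyano group on C9 stands cis to C8, and across C8-C4, the methyl group on C4 stands cis to N7. C6 is the carbon that changes partner, from C9 at one end of the backbone to C4 at the other. In the same step C8-C4 drops to a single bond and C8-N7 rises to a double bond. The product is again one open-chain molecule, now with two formal charges on neighbouring atoms. C9 bears the methyl group and a formal negative charge, N7 bears a formal positive charge between its two double bonds, and C4 has four single bonds, to C8, hydrogen, the methyl group and the cyano group. Measured from the minimum at the reactant end of the path, the two barriers share one level, B3LYP-D3(BJ)/def2-SVP, which also gave geometries and harmonic frequencies; the gas counts as ideal, 1 atm, 298.15 K; in this class one molecule passes through the saddle point. The Gibbs free energy of activation is the electronic barrier plus the changes in zero-point energy and thermal enthalpy, plus the entropy term, which is minus the temperature times the change in entropy. -1.0 kcal/mol: that is the correction of this step, whose barrier is 52.7 kcal/mol in electronic energy and 51.7 kcal/mol in free energy. 36 steps counted for the class: a median correction of -2.3 kcal/mol, four in five between -3.8 kcal/mol and -0.8 kcal/mol; this step's correction lies inside that range. Taking 2.3 kcal/mol off the electronic barrier of each of these steps gave the one in free energy to within 1.5 kcal/mol in at least four cases in five: the margin to keep. Tried on this step: 52.7 kcal/mol with 2.3 kcal/mol taken off comes to 50.4 kcal/mol; the calculation gives 51.7 kcal/mol: 1.3 kcal/mol off, inside the margin.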